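Which bonds have to be made and which broken, and between which labelled atoms, in `Fc1c(F)c(F)c([C:2]#[N+:5][S-:8])c(F)c1F.CS[C:4]#[C:3]C>>CS[c:4]1[c:2](-c2c(F)c(F)c(F)c(F)c2F)[n:5][s:8][c:3]1C`?

As drawn, from left to right, this step is a 1,3-dipolar cycloaddition of a nitrile sulfide to an alkyne.

Two bonds have to be made, C2-C4 and S8-C3, and the drawing marks none as broken. The nitrile sulfide `Fc1c(F)c(F)c([C:2]#[N+:5][S-:8])c(F)c1F` presents a chain of three atoms, C2, N5 and S8, with a triple bond C2-N5, a formal positive charge on N5 and a formal negative charge on S8. S8 is the end of that chain and has N5 as its one bonded neighbour. At the other end, C2 carries a benzene ring whose five remaining ring carbons each bear a fluorine atom. The alkyne `C[C:3]#[C:4]SC` has its triple bond between C4 and C3, and its two ends differ: C4 carries a methylthio group through sulfur, and C3 carries a methyl group. None of the four reacting atoms C2, C4, C3 and S8 bears a hydrogen atom. C2 bonds to the sulfur-bearing C4, and S8 bonds to the methyl-bearing C3. The triple bond C2-N5 drops to a double bond, and the triple bond C4-C3 drops to a double bond. The product `CS[c:4]1[c:2](-c2c(F)c(F)c(F)c(F)c2F)[n:5][s:8][c:3]1C` is a neutral five-membered ring made up of C2, N5, S8, C3 and C4, with no formal charge on N5 or S8.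

The zero of every barrier is the separated molecules; a solvent model enters by single points alone, on the geometries optimised in the gas phase; the barriers told here are electronic energies, all at B3LYP-D3(BJ)/def2-SVP. For this step the calculation gives a barrier of 5.9 kcal/mol in the gas phase and of 8.4 kcal/mol in a conductor-like polarizable continuum model of acetonitrile, a shift of +2.5 kcal/mol with the change of medium. Among the steps counted for the class, 413 in all, the barrier shifts by a median of +2.5 kcal/mol, in eight of ten steps by +1.9 kcal/mol to +3.8 kcal/mol; this step is one of the counted; it lies within that span. Should a further step of the class come up, add 2.5 kcal/mol to the value in the gas phase, and the result estimates that step's barrier in the conductor-like model of acetonitrile; that estimate has a margin of 1.3 kcal/mol, the farthest that the span runs from its median; what the margin covers is the shift's spread among the counted steps, not a model's error; with 1.3 kcal/mol of margin on 2.5 kcal/mol, eight cases of ten share the sign of the shift, while its size runs from +1.9 kcal/mol to +3.8 kcal/mol. For the step at hand, 5.9 kcal/mol plus 2.5 kcal/mol gives 8.4 kcal/mol, the very value computed in the conductor-like model of acetonitrile, to the tenth; had nothing been added, 2.5 kcal/mol would lie between the two.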